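The bonds to be made and broken are read off the labelled atoms of `C=[C:8](O)[CH:6](N)[C:3](N)=[O:9]>>C=[C:8](O)[O:9]/[C:3](N)=[CH:6]/N`. What changes in this step is this: a carbon-oxygen bond forms, a carbon-carbon bond breaks, a carbon-carbon single bond becomes a double bond and a carbon-oxygen double bond becomes a single bond; the class of this step holds steps that start from one molecule, taken from two public data sets and computed anew, that share one pattern of such changes with it. The sorting looks at the changing bonds and at which of them share an atom, at nothing beyond in the molecule; the members hold up to 10 non-hydrogen atoms. The bond to be made is C8-O9, and the bond to be broken is C8-C6. The reactant is an open chain of four carbons with a primary amide at one end and an enol at the other. C3 is the amide carbon: it carries an amino group, a double bond to O9 and a single bond to C6. C6 carries an amino group and one hydrogen, and it links C3 to C8. C8 is the enol carbon: it carries a hydroxyl group and a double bond to a methylene end. The reacting atoms run in the chain C8, C6, C3, O9, and the new bond joins the two ends of that chain. At the saddle point these reacting atoms form a ring of four atoms. In the product, C8-O9 is a new single bond, and O9 bears two single bonds, one to C3 and one to C8. C8 now bears O9 in place of C6, beside its hydroxyl group and its methylene end. C3-O9 drops to a single bond and C3-C6 rises to a double bond, with an amino group on each of its two carbons. In this class one molecule passes through the saddle point; its barriers here are measured from the minimum at the reactant end of the path, at B3LYP-D3(BJ)/def2-SVP, on that level's own geometries and harmonic frequencies, the gas ideal at 1 atm, 298.15 K. A Gibbs free energy of activation adds to the electronic barrier the changes in zero-point energy, thermal enthalpy and, times minus the temperature, entropy. The electronic barrier of this step, 84.6 kcal/mol, becomes 81.9 kcal/mol in free energy: the correction amounts to -2.7 kcal/mol. -1.8 kcal/mol is the median correction over 244 of the class's steps, and -3.2 kcal/mol to -0.4 kcal/mol holds four in five of them; the step told here lies inside that range. For a further step of the class: its electronic barrier less 1.8 kcal/mol, margin 1.4 kcal/mol: enough in at least four of five counted steps. The rule's answer for this step is 82.8 kcal/mol, the calculated barrier 81.9 kcal/mol; they part by 0.9 kcal/mol: inside the margin.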